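On the left of `CC[N+:3](=[CH2:5])[O-:4].c1cc(C[C:1]#[CH:2])co1>>CC[N:3]1[CH2:5][CH:2]=[C:1](Cc2ccoc2)[O:4]1`, `[CH2:5]=[N+:3]([O-:4])CC` has an ethyl group on N3, a formal positive charge on N3, a formal negative charge on O4 and two hydrogens on C5. In `[CH:2]#[C:1]Cc1ccoc1`, C2 is the terminal alkyne carbon and carries one hydrogen, while C1 bears a methylene group that links the triple bond to a furan ring. As drawn, from left to right, this step is a 1,3-dipolar cycloaddition of a nitrone to an alkyne. Two bonds form, C5-C2 and O4-C1. The product ring holds N3, C5, C2, C1 and O4, with a double bond between C2 and C1.

The forecaster reasoned that this nitrone would be a small and reactive dipole. It reasoned that the methylene link would keep the furan ring from conjugating with the triple bond. The forecaster thought that the alkyne would react a little more slowly than a comparable alkene, but that its distortion would cost only a limited amount. These points should decide the height of the barrier in electronic energy. The forecaster reasoned that the reaction would release energy because two pi bonds would give way to two sigma bonds. It expected an alkyne to release more than an alkene because the product would keep a double bond in its ring.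

For the numbers, what follows is electronic energy at ωB97M-V/def2-TZVP on geometries from B3LYP-D3(BJ)/def2-SVP in the gas phase, with each barrier counted from the separated molecules, wherever nothing else is named. The calculation finds a barrier that comes to 11.3 kcal/mol in electronic energy above the separated molecules at ωB97M-V/def2-TZVP//B3LYP-D3(BJ)/def2-SVP in the gas phase. The blind forecast of 16.0 kcal/mol for the barrier in electronic energy above the separated molecules at ωB97M-V/def2-TZVP//B3LYP-D3(BJ)/def2-SVP in the gas phase came out 4.7 kcal/mol too high.

Zero-point energy gives a barrier that comes to 12.6 kcal/mol in electronic energy with zero-point energy above the separated molecules at ωB97M-V/def2-TZVP//B3LYP-D3(BJ)/def2-SVP in the gas phase. Enthalpy comes next, with a barrier that comes to 12.1 kcal/mol in enthalpy above the separated molecules at ωB97M-V/def2-TZVP//B3LYP-D3(BJ)/def2-SVP in the gas phase. The free energy of activation is the difference in Gibbs free energy between the saddle point and the chosen starting point. The harmonic treatment yields a barrier that comes to 25.6 kcal/mol in free energy (harmonic, 1 atm) above the separated molecules at ωB97M-V/def2-TZVP//B3LYP-D3(BJ)/def2-SVP in the gas phase. Treating the low modes after Grimme brings a barrier that comes to 26.3 kcal/mol in free energy (low modes after Grimme, 1 atm) above the separated molecules at ωB97M-V/def2-TZVP//B3LYP-D3(BJ)/def2-SVP in the gas phase. A change of standard state leaves a barrier that comes to 23.7 kcal/mol in free energy (harmonic, 1 M) above the separated molecules at ωB97M-V/def2-TZVP//B3LYP-D3(BJ)/def2-SVP in the gas phase on the harmonic side. With the low-mode treatment and that standard state both in place, the calculation arrives at a barrier that comes to 24.4 kcal/mol in free energy (low modes after Grimme, 1 M) above the separated molecules at ωB97M-V/def2-TZVP//B3LYP-D3(BJ)/def2-SVP in the gas phase.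

The count can also begin at the minimum where the two partners lie together, at the reactant end of the path. From there the saddle point stands at a barrier that comes to 18.6 kcal/mol in electronic energy above the complex of the two partners at ωB97M-V/def2-TZVP//B3LYP-D3(BJ)/def2-SVP in the gas phase. The same start yields a barrier that comes to 20.5 kcal/mol in free energy (low modes after Grimme, 1 M) above the complex of the two partners at ωB97M-V/def2-TZVP//B3LYP-D3(BJ)/def2-SVP in the gas phase. The method used for the geometries offers its own comparison of the two starting points. Counted from the complex of the two partners the barrier in electronic energy at B3LYP-D3(BJ)/def2-SVP in the gas phase is 9.7 kcal/mol higher than counted from the separated molecules. One caution: in a basis of this size each partner borrows the other's basis functions once the two are close, which lowers the complex and the transition state by a few kcal/mol against the separated molecules (basis-set superposition).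

Now the far end of the path. The path ends with a -45.1 kcal/mol reaction energy in electronic energy between the minima at the two ends of the path at ωB97M-V/def2-TZVP//B3LYP-D3(BJ)/def2-SVP in the gas phase. The geometry method gives a -42.9 kcal/mol reaction energy in electronic energy between the minima at the two ends of the path at B3LYP-D3(BJ)/def2-SVP in the gas phase. The separated molecules give a -52.4 kcal/mol reaction energy in electronic energy between the separate, relaxed molecules of the two sides at ωB97M-V/def2-TZVP//B3LYP-D3(BJ)/def2-SVP in the gas phase. The blind forecast of -42.0 kcal/mol for the reaction energy in electronic energy between the separate, relaxed molecules of the two sides at ωB97M-V/def2-TZVP//B3LYP-D3(BJ)/def2-SVP in the gas phase came out 10.4 kcal/mol too high.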